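Question: for the step `COC(=O)[C:3]#[N+:6][N-:4]C.CCC[C:5]#[C:1]C>>CCC[c:5]1[c:3](C(=O)OC)[n:6][n:4](C)[c:1]1C`, which bonds have to change, how far have they come at the transition state, and how high is the barrier?

C3 carries the ester group and is drawn with a triple bond to N6, which bears the formal positive charge. N6 is bonded to N4, which bears a methyl group and the formal negative charge. C3 and N4 are therefore the two ends of a chain of three atoms with N6 in the middle. C5 carries a propyl group, C1 carries a methyl group, and these two carbons share a triple bond. Partner A is `C[N-:4][N+:6]#[C:3]C(=O)OC`, which bears C3, N4 and N6, and partner B is `C[C:1]#[C:5]CCC`, which bears C1 and C5.

The step drawn here, read from left to right, is a 1,3-dipolar cycloaddition of a nitrile imine to an alkyne.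

Two bonds must form, C3-C5 and N4-C1. These close a ring of five atoms that holds C1, C3, C5, N4 and N6, and each ring atom keeps its group in the product.

From the structures one would expect the ester group to make C3 the electrophilic end of partner A. The forecaster reasoned that N4 would be the nucleophilic end. The forecaster thought that the main interaction would join the filled orbital of partner B to an empty orbital of partner A concentrated on C3. The forecaster concluded that C3-C5 should run ahead of N4-C1 at the transition state and that N4-C1 should be the longer of the two. The forecaster argued that conjugation with the ester group would stabilise partner A and that an internal alkyne would be a poor partner for it. The forecaster judged the height of the barrier from those two points.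

What does the transition state look like? The saddle point shows C3-C5 at 2.32 Å and N4-C1 at 2.49 Å at the transition state. For the bond between the two carbons, the forecast of 2.20 Å for C3-C5 was 0.12 Å too short, which counts as a hit. The forecast of 2.45 Å for N4-C1 was 0.04 Å too short, which counts as a hit. The finished ring has a C3-C5 distance of 1.43 Å at the product end of the path and an N4-C1 distance of 1.37 Å.

How far have the bonds come? The charges are IAO charges and the bond orders are of Wiberg's kind, in the IAO basis, at B3LYP-D3(BJ)/def2-SVP. The optimised structure carries C3-C5 with a bond order of 0.23 at the transition state and N4-C1 with a bond order of 0.16. C3-C5 has made 18% of its change in bond order, and N4-C1 has made 13% of its change in bond order. On average the two forming bonds stand at 15% of their change in bond order, and the transition state is early. Inside the two partners the same structure has N6-N4 with a bond order of 1.53 at the transition state, C3-N6 with a bond order of 1.97 and C5-C1 with a bond order of 2.56. Along the path the bonds change in one stage. As to the relative progress of the two new bonds, the blind forecast that C3-C5 would be further along than N4-C1 at the transition state stays open: the calculation does not settle it.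

How high is the barrier? Here the level is PBE0-D3(BJ)/def2-TZVP//B3LYP-D3(BJ)/def2-SVP in the gas phase, energies are told in free energy (low modes after Grimme, 1 atm) and a barrier is measured from the complex of the two partners, save where something else is named. Passage through the transition state costs a barrier of 14.2 kcal/mol at PBE0-D3(BJ)/def2-TZVP//B3LYP-D3(BJ)/def2-SVP in the gas phase, in free energy (low modes after Grimme, 1 atm), above the complex of the two partners. The blind forecast of 19.5 kcal/mol for the barrier in free energy (low modes after Grimme, 1 atm) above the complex of the two partners at PBE0-D3(BJ)/def2-TZVP//B3LYP-D3(BJ)/def2-SVP in the gas phase was 5.3 kcal/mol too high.

Where does the step end? It ends at `CCCc1c(C(=O)OC)nn(C)c1C`, with a -102.5 kcal/mol reaction energy at PBE0-D3(BJ)/def2-TZVP//B3LYP-D3(BJ)/def2-SVP in the gas phase, in free energy (low modes after Grimme, 1 atm), between the minima at the two ends of the path.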